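Bonds to track in this step: `N#C[C:9]1(C#N)[CH2:5][N:7]1c1ccc(OC(F)(F)F)cc1>>N#C[C-:9](C#N)[N+:7](c1ccc(OC(F)(F)F)cc1)=[CH2:5]`. C9-C5 breaks. N7-C5 rises to a double bond. That is the whole list: one bond breaks, none forms, and one bond changes its order.

Now the reactant by itself, `N#C[C:9]1(C#N)[CH2:5][N:7]1c1ccc(OC(F)(F)F)cc1`. It is a three-membered ring, an aziridine, with one nitrogen and two carbons. C9 is the ring carbon that carries two cyano groups. C5 is the other ring carbon, a methylene with two hydrogens. N7 is the ring nitrogen, and it carries an aryl ring with a trifluoromethoxy group para to the nitrogen. Each pair of ring atoms shares a single bond.

Once C9-C5 breaks, the ring is open and a chain remains, running from C5 through N7 to C9, with the nitrogen in the middle. The bond between the nitrogen and the dicyano carbon stays in place through the step, and so does the bond from the nitrogen to the aryl ring. Neither cyano group takes part in any bond change, and the trifluoromethoxy group stays as it is.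

The product is `[CH2:5]=[N+:7](c1ccc(OC(F)(F)F)cc1)[C-:9](C#N)C#N`, with a methylene end double-bonded to the nitrogen. Count the bonds at each atom of the chain. N7 has four bonds: two to C5, one to C9 and one to the aryl ring, and it is drawn with a formal plus. C5 has its two hydrogens and the double bond. C9 has three bonds, to N7 and to the two cyano carbons, and it is drawn with a formal minus. The two formal charges cancel, so the product is neutral overall, as is the reactant, which has no formal charge on any atom.

How high is the climb to that opened structure?

Energies are electronic, at B3LYP-D3(BJ)/def2-SVP; the barrier is counted from the minimum at the reactant end of the path; each number in a solvent rests on single points at the gas-phase geometries and is set against the gas phase; 0.5 kcal/mol or less counts as about the same. The calculation gives the ring opening a barrier of 24.5 kcal/mol in the gas phase. Acetonitrile lowers the barrier by 2.1 kcal/mol in the conductor-like model and lowers it by 1.9 kcal/mol in SMD. Toluene lowers the barrier by 0.9 kcal/mol in the conductor-like model and lowers it by 1.2 kcal/mol in SMD. Of the two solvents in the conductor-like model, acetonitrile gives the lower barrier, by 1.2 kcal/mol. The charges are IAO charges. The labelled atoms are C9, the carbon with the two cyano groups, C5, the methylene carbon, and N7, the nitrogen with the aryl ring; at them C9-C5 breaks and N7-C5 rises to a double bond. The labelled atoms bear 0.14 e less charge, whatever its sign, at the transition state than at the reactant end of the path. Of every 100 steps computed alike whose labelled atoms bear over 0.10 e less charge, signs aside, at the transition state, acetonitrile in the conductor-like model lowers the barrier in 31, leaves it about the same in 36 and raises it in 33: this step is one of the 31 with the lower barrier; in SMD acetonitrile lowers this step's barrier. B3LYP-D3(BJ)/def2-SVP puts this step's gas-phase barrier too low: on the same geometries ωB97M-V/def2-TZVP gives 32.7 kcal/mol.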